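Start with what sits around the reacting atoms in `C/[N:3]=[C:4](\C)[O:8][c:1]1ccccc1-c1ccco1>>C[N:3]([C:4](C)=[O:8])[c:1]1ccccc1-c1ccco1`. On the left, the benzene ring carries O8 at C1, and the ring carbon next to C1 carries a furan ring. O8 is joined to C4, C4 bears a methyl group and a double bond to N3, and N3 bears a methyl group of its own. On the right, N3 holds C1, its methyl group and C4, while C4 has its methyl group and a double bond to O8. So C1-N3 forms and C1-O8 breaks, and the benzene ring moves from oxygen to nitrogen with the furan ring still on it. O8-C4 rises to a double bond and C4-N3 drops to a single bond.

The step drawn here, read from left to right, is a Chapman rearrangement.

The forecaster reasoned that this shift would be costly. It thought the nitrogen lone pair would overlap poorly with C1. It expected C1 to pass through a partly pyramidal state. The forecaster expected little help from the furan ring or the two methyl groups. It expected the overall drive of the reaction to lower the barrier only somewhat. The forecaster reasoned that N3 would build its bond to C1 before C1-O8 lengthened much, since charge would have to reach the ring before O8 could leave. It expected a transition state near the middle of the path, with both bonds partly changed. The forecaster argued that the ring could hold no real anionic intermediate, so the path should run in one stage through one transition state.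

Now to the calculation: energies are given in electronic energy at B3LYP-D3(BJ)/def2-SVP in the gas phase, unless something else is named, and a barrier is counted from the minimum at the reactant end of the path. The bond orders are of Wiberg's kind, in the IAO basis.

The bonds to watch are C1-N3 and C1-O8: 3% into the stretch of the path in which the bonds change, the electronic energy at B3LYP-D3(BJ)/def2-SVP in the gas phase stands at 19.5 kcal/mol above the minimum at the reactant end of the path; C1-N3 is 2.20 Å long (bond order 0.07), C1-O8 is 1.42 Å long (0.93).

Where does the transition state lie? The transition state lies at 47% of the stretch of the path in which the bonds change. The blind forecast that the transition state would be central holds: judged by how far the bond changes have come, the transition state is central.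

The height of that saddle point comes out as a barrier of 38.0 kcal/mol in electronic energy above the minimum at the reactant end of the path at B3LYP-D3(BJ)/def2-SVP in the gas phase. Beside it stands a barrier of 38.7 kcal/mol in electronic energy above the minimum at the reactant end of the path at ωB97M-V/def2-TZVP//B3LYP-D3(BJ)/def2-SVP in the gas phase. The blind forecast of 39.0 kcal/mol for the barrier in electronic energy above the minimum at the reactant end of the path at B3LYP-D3(BJ)/def2-SVP in the gas phase was 1.0 kcal/mol too high, which counts as a hit.

Do the two bonds change together or one after the other? C1-N3 reaches half of its change at 45% of the stretch of the path in which the bonds change, and C1-O8 reaches half of its change at 56% of that stretch. C1-N3 is further along than C1-O8 at the transition state. The blind forecast that C1-N3 would change before C1-O8 along the path has the numbers leaning in its favour: they put C1-N3 ahead, though not by enough on every measure for a firm call.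

As for the shape of the path, the forecast that the path would run in one stage holds: the path has a single stage.

Once more the bonds to read are C1-N3 and C1-O8: 95% into the stretch of the path in which the bonds change, the electronic energy at B3LYP-D3(BJ)/def2-SVP in the gas phase stands at 5.9 kcal/mol above the minimum at the reactant end of the path; C1-N3 is 1.50 Å long (bond order 0.94), C1-O8 is 2.15 Å long (0.07).

At 95% of that stretch the path is not yet at its end: the energy there lies 24.6 kcal/mol above the minimum at the product end of the path. The calculation gives a -18.7 kcal/mol reaction energy in electronic energy between the minima at the two ends of the path at B3LYP-D3(BJ)/def2-SVP in the gas phase.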